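How high is the barrier for `C[C:8]1(C)[C:7](=O)[O:5][C@H:3]1c1ncco1>>C[C:8](C)=[CH:3]c1ncco1.O=[C:7]=[O:5]`, and how much does that number depend on the level of theory?

Let us begin with the bonds, one by one. C8-C7 breaks, and C3-O5 breaks. C8-C3 rises to a double bond, and O5-C7 rises to a double bond. The four-membered ring of the reactant holds C3, O5, C7 and C8, and all four of its ring bonds are on that list, so the ring opens into two molecules. C8 carries two methyl groups, and they stay on C8 in the alkene. C3 keeps its five-membered ring. C7 leaves with O5 and its second oxygen as carbon dioxide.

As drawn, from left to right, this step is a loss of carbon dioxide from a beta-lactone ([2+2] cycloreversion to an alkene).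

The saddle point of this step and the minima on both sides were optimised at B3LYP-D3(BJ)/def2-SVP in the gas phase. Every other level in this answer is a single point on those same geometries. That leaves three open questions. How high is the barrier at each level? What reaction energy does each level give? And how far, and in which direction, does each level stand from the level of the geometry?

We need a convention for the numbers. Barriers are counted from the reactant at its lowest located minimum; unless something else is named they are given in electronic energy, in the gas phase, at B3LYP-D3(BJ)/def2-SVP.

At the geometry's own level, the calculation gives a barrier of 33.4 kcal/mol in electronic energy above the reactant at its lowest located minimum at B3LYP-D3(BJ)/def2-SVP in the gas phase. Now for the single points, one at a time. The first of them yields a barrier of 33.9 kcal/mol in electronic energy above the reactant at its lowest located minimum at B3LYP/6-31G(d)//B3LYP-D3(BJ)/def2-SVP in the gas phase. The same basis set with the dispersion term included yields a barrier of 33.0 kcal/mol in electronic energy above the reactant at its lowest located minimum at B3LYP-D3(BJ)/6-31G(d)//B3LYP-D3(BJ)/def2-SVP in the gas phase. Then the basis set changes once more, and on those same geometries the step shows a barrier of 31.3 kcal/mol in electronic energy above the reactant at its lowest located minimum at B3LYP-D3(BJ)/def2-TZVP//B3LYP-D3(BJ)/def2-SVP in the gas phase. Two levels with other functionals remain. One of them comes out with a barrier of 43.0 kcal/mol in electronic energy above the reactant at its lowest located minimum at M06-2X/def2-TZVP//B3LYP-D3(BJ)/def2-SVP in the gas phase. The other comes out with a barrier of 43.3 kcal/mol in electronic energy above the reactant at its lowest located minimum at ωB97X-D/def2-SVP//B3LYP-D3(BJ)/def2-SVP in the gas phase.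

Now look at the two ends of the step, the reactant against the separate products. The level of the geometry has a reaction energy in electronic energy between the separate, relaxed molecules of the two sides at B3LYP-D3(BJ)/def2-SVP in the gas phase that comes to -17.0 kcal/mol. In the same order as before, the next single point has a reaction energy in electronic energy between the separate, relaxed molecules of the two sides at B3LYP/6-31G(d)//B3LYP-D3(BJ)/def2-SVP in the gas phase that comes to -20.1 kcal/mol. Its partner on that basis set has a reaction energy in electronic energy between the separate, relaxed molecules of the two sides at B3LYP-D3(BJ)/6-31G(d)//B3LYP-D3(BJ)/def2-SVP in the gas phase that comes to -15.4 kcal/mol. The step then shows a reaction energy in electronic energy between the separate, relaxed molecules of the two sides at B3LYP-D3(BJ)/def2-TZVP//B3LYP-D3(BJ)/def2-SVP in the gas phase that comes to -22.1 kcal/mol. Next in line stands a reaction energy in electronic energy between the separate, relaxed molecules of the two sides at M06-2X/def2-TZVP//B3LYP-D3(BJ)/def2-SVP in the gas phase that comes to -16.3 kcal/mol. The list closes with a reaction energy in electronic energy between the separate, relaxed molecules of the two sides at ωB97X-D/def2-SVP//B3LYP-D3(BJ)/def2-SVP in the gas phase that comes to -12.0 kcal/mol.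

That leaves the third question, and we take the barriers again in the same order.

Set against B3LYP-D3(BJ)/def2-SVP, B3LYP/6-31G(d)//B3LYP-D3(BJ)/def2-SVP moves the barrier, counted from the reactant at its lowest located minimum, by 0.5 kcal/mol, which counts as about the same, both in electronic energy in the gas phase. For its partner on the same basis set, set against B3LYP-D3(BJ)/def2-SVP, B3LYP-D3(BJ)/6-31G(d)//B3LYP-D3(BJ)/def2-SVP moves the barrier, counted from the reactant at its lowest located minimum, by 0.4 kcal/mol, which counts as about the same, both in electronic energy in the gas phase. For the next basis set, set against B3LYP-D3(BJ)/def2-SVP, B3LYP-D3(BJ)/def2-TZVP//B3LYP-D3(BJ)/def2-SVP lowers the barrier, counted from the reactant at its lowest located minimum, by 2.1 kcal/mol, both in electronic energy in the gas phase. Among the levels with other functionals, set against B3LYP-D3(BJ)/def2-SVP, M06-2X/def2-TZVP//B3LYP-D3(BJ)/def2-SVP raises the barrier, counted from the reactant at its lowest located minimum, by 9.6 kcal/mol, both in electronic energy in the gas phase. And for the final level, set against B3LYP-D3(BJ)/def2-SVP, ωB97X-D/def2-SVP//B3LYP-D3(BJ)/def2-SVP raises the barrier, counted from the reactant at its lowest located minimum, by 9.9 kcal/mol, both in electronic energy in the gas phase.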